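In `C=[CH:5][C:8](N)=O.N[NH:1]N>>C=[CH2:5].N[C:8](=O)[N:1](N)N`, the bonds H1-C5 and N1-C8 have to be made, and the bonds N1-H1 and C8-C5 have to be broken. In this step a carbon-hydrogen bond forms, a carbon-nitrogen bond forms, a carbon-carbon bond breaks and a hydrogen-nitrogen bond breaks; the steps of its class, steps that start from two molecules, taken from a public data set and computed anew, all share this pattern of bonds between the same elements. For the class it counts which bonds change and which of them share an atom, nothing else in the molecules; no member has more than 10 non-hydrogen atoms. One reactant, `C=[CH:5][C:8](N)=O`, is acrylamide. C5 is its inner alkene carbon: it bears one hydrogen, stands in a double bond to a methylene end, and is joined by a single bond to the carbonyl carbon C8. C8 bears a doubly bonded oxygen and an amino group. The other reactant, `N[NH:1]N`, is triazane, an open chain of three nitrogen atoms joined by single bonds. N1 is the middle atom of that chain; it bears two amino groups and one hydrogen, H1. Neither molecule carries a formal charge as drawn. Each reactant gives one pair of atoms to the exchange: N1 and H1 come from triazane, C5 and C8 from acrylamide. At the saddle point N1, H1, C5 and C8 form a ring of four atoms. The products are ethene, `C=[CH2:5]`, whose C5 bears the former H1 in place of C8, and `N[C:8](=O)[N:1](N)N`, a urea in which C8 bears N1 in place of C5 and N1 bears two amino groups and no hydrogen. One level throughout, B3LYP-D3(BJ)/def2-SVP, geometries and harmonic frequencies included; 298.15 K, ideal gases at 1 atm each; in this class two molecules meet at the saddle point; each barrier is taken from the separated molecules. To the electronic barrier are added the changes in zero-point energy and thermal enthalpy and the entropy term, which is minus the temperature times the change in entropy. This step has an electronic barrier of 60.8 kcal/mol; in free energy it stands at 69.7 kcal/mol: a correction of +8.9 kcal/mol. The entropy term alone comes to +12.3 kcal/mol: at the saddle point two molecules move as one unit, and free motion has turned into vibration. Over 88 counted steps of the class: a median correction of +9.7 kcal/mol, +8.3 kcal/mol to +11.2 kcal/mol for four in five; this step's correction lies inside that range. To estimate a further step of this class, add 9.7 kcal/mol to its electronic barrier and expect to be within 1.5 kcal/mol, as for at least four in five counted steps. On this step the rule predicts 70.5 kcal/mol, the calculation finds 69.7 kcal/mol, 0.8 kcal/mol away, inside the margin. B3LYP-D3(BJ)/def2-SVP puts this step's electronic barrier too low: on the same geometries ωB97M-V/def2-TZVP gives 69.6 kcal/mol.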